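We start with what sits around the reacting atoms. In `COC(=O)[CH:6]=[N+:5]=[N-:1]` the diazo carbon C6 carries one hydrogen and the ester group, and the chain runs on through N5 to the terminal N1. In `CC(C)[C:2]#[C:9]C` the triple bond C2-C9 has an isopropyl group on C2 and a methyl group on C9. Neither alkyne carbon carries a hydrogen, and the two ends differ only in their alkyl group.

Let us draw the fork. Two bonds form on each path, and a ring of five atoms closes from C6, N5, N1 and the two alkyne carbons. Path 2 is `COC(=O)[CH:6]=[N+:5]=[N-:1].CC(C)[C:2]#[C:9]C>>COC(=O)[C@H:6]1[N:5]=[N:1][C:9](C)=[C:2]1C(C)C`: C6-C2 forms and N1-C9 forms, which puts the isopropyl group on the ring carbon next to C6 and the methyl group on the ring carbon next to N1. Path 1 is `COC(=O)[CH:6]=[N+:5]=[N-:1].CC(C)[C:2]#[C:9]C>>COC(=O)[C@@H:6]1[N:5]=[N:1][C:2](C(C)C)=[C:9]1C`: here C6-C9 forms and N1-C2 forms, and the two alkyl groups trade places. On both paths C6-N5 drops to a single bond, and the triple bond of the alkyne ends as the double bond of the ring.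

What would one expect from these drawings alone? The forecaster reasoned that the two alkyl groups would bias the triple bond only slightly in electronic terms. It thought that path 2 would bring the ester group and the isopropyl group together at C6-C2. The forecaster judged that this contact would count for more than a slight electronic pull toward N1-C9. The forecaster reasoned that path 1 would pair C6 with the methyl end and leave the isopropyl group to the small terminal nitrogen. The forecaster expected that path 1 would have the lower barrier.

Unless something else is named, an energy here is an electronic energy at ωB97M-V/def2-TZVP on geometries from B3LYP-D3(BJ)/def2-SVP in the gas phase and a barrier is counted from the separated molecules. As for the two barriers, the blind forecast that path 1 would have the lower barrier does not hold: the barrier in electronic energy above the separated molecules at ωB97M-V/def2-TZVP//B3LYP-D3(BJ)/def2-SVP in the gas phase on path 1, 20.9 kcal/mol, and that on path 2, 21.0 kcal/mol, are about the same. Side by side, the barrier in electronic energy above the separated molecules at ωB97M-V/def2-TZVP//B3LYP-D3(BJ)/def2-SVP in the gas phase of path 2 and that of path 1 lie 0.1 kcal/mol apart, which counts as about the same. Path 1 and path 2 lie too close to name a winner.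

Now we look inside the two saddle points. Each transition state has the reacting atoms in a ring of five atoms, and the carbonyl group on C6 is s-trans, its oxygen on the side of its bond to C6 away from the double bond C6-N5. Let us fix our measure for the bonds: the bond orders are of Wiberg's kind, in the IAO basis, at B3LYP-D3(BJ)/def2-SVP. We read the carbon end of the ring and then its nitrogen end: C6-C2 has made 29% of its change in bond order at the transition state of path 2, and N1-C9 has made 27% of its change in bond order. We do the other orientation the same way: C6-C9 has made 29% of its change in bond order at the transition state of path 1, and N1-C2 has made 28% of its change in bond order. C6-C9 and N1-C2 are about equally far along at the transition state of path 1. The transition state is early in both paths. The two paths are about the same in the mean share of their change in bond order that the two forming bonds have made and the synchronicity, all at the transition state.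

What about the two ring products, with the isopropyl group next to C6 on path 2 and next to N1 on path 1? The reaction energy in electronic energy between the separate, relaxed molecules of the two sides at ωB97M-V/def2-TZVP//B3LYP-D3(BJ)/def2-SVP in the gas phase on path 1, -48.7 kcal/mol, and that on path 2, -48.7 kcal/mol, are about the same.

One last question on the board: how do the barriers look on the method that supplied the geometries? The barrier in electronic energy above the separated molecules at B3LYP-D3(BJ)/def2-SVP in the gas phase on path 1, 16.5 kcal/mol, and that on path 2, 16.5 kcal/mol, are about the same.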